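As drawn, the azadiene `C/[N:3]=[C:2](\C)[CH:8]=[CH2:7]` carries one methyl group on the imine nitrogen N3 and another on the imine carbon C2. C2 is bonded to the vinyl carbon C8, and C8 is doubly bonded to the terminal methylene carbon C7. The second partner is the hydrogen molecule `[H][H]`. In the product `C[NH:3][C:2]1(C)[CH2:7][CH2:8]1`, N3 bears Ha, C8 bears Hb, and C2 and C7 are joined, so a three-membered carbon ring made of C2, C7 and C8 has closed. Read bond by bond, C8-Hb forms, N3-Ha forms, C2-C7 forms and Ha-Hb breaks. C2-N3 drops to a single bond, and C8-C7 drops to a single bond. The reacting atoms N3, C2, C7, C8, Hb and Ha make up a ring of six atoms at the transition state.

What would one anticipate from these structures alone? The forecaster reasoned that the two hydrogen transfers would have to come first, since only they could free the pi electrons of the two double bonds. It reasoned that C8-Hb should therefore develop before C2-C7, and that the ring closure would come only behind the transition state. The forecaster pictured a path of two stages through one transition state. It thought that the transition state would lie about midway in the hydrogen transfer. The forecaster argued that the strong and nonpolar bond of the hydrogen molecule, which no metal or acid could polarise here, should make up the main cost, so it expected the barrier that goes with an unassisted addition of hydrogen to a pi system.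

Two conventions come before the path itself. On energies, barriers are counted from the complex of the two partners; unless something else is named they are given in electronic energy, in the gas phase, at B3LYP-D3(BJ)/def2-SVP. On the electronic descriptors, the charges are IAO charges and the bond orders are of Wiberg's kind, in the IAO basis.

Where does the top of the path lie? In the optimised path the transition state lies at 24% of the stretch of the path in which the bonds change. The thing to look at close to this place is the hydrogen molecule between N3 and C8, set against the distance from C2 to C7: at 26% of the stretch of the path in which the bonds change the electronic energy at B3LYP-D3(BJ)/def2-SVP in the gas phase is 51.4 kcal/mol above the complex of the two partners, with C8-Hb at 1.53 Å (bond order 0.47), N3-Ha at 1.18 Å (0.58), C2-C7 at 2.41 Å (0.16), Ha-Hb at 1.21 Å (0.26).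

The climb itself amounts to a barrier in electronic energy above the complex of the two partners at B3LYP-D3(BJ)/def2-SVP in the gas phase that comes to 51.7 kcal/mol. A single-point refinement on the same geometry yields a barrier in electronic energy above the complex of the two partners at ωB97M-V/def2-TZVP//B3LYP-D3(BJ)/def2-SVP in the gas phase that comes to 57.7 kcal/mol. For the height, the blind forecast of 72.0 kcal/mol for the barrier in electronic energy above the complex of the two partners at B3LYP-D3(BJ)/def2-SVP in the gas phase was 20.3 kcal/mol too high. The blind forecast that the transition state would be central holds: judged by how far the bond changes have come, the transition state is central.

Beyond the top, attention moves to the carbon skeleton, and to the separation of C2 and C7 in particular. As a marker for that bond, C2-C7 is half changed at 47% of the stretch of the path in which the bonds change. Toward the product end, at 75% of the stretch of the path in which the bonds change the electronic energy at B3LYP-D3(BJ)/def2-SVP in the gas phase is 17.5 kcal/mol above the complex of the two partners, with C8-Hb at 1.11 Å (bond order 0.93), N3-Ha at 1.01 Å (0.90), C2-C7 at 2.15 Å (0.62), Ha-Hb at 2.09 Å (0.00).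

There remain the questions of sequence and of how the path is divided. Concerning the sequence, the blind forecast that C8-Hb would change before C2-C7 along the path holds: along the path C2-C7 lags behind C8-Hb. The nitrogen end has its own statement: along the path N3-Ha changes before C2-C7. On the division of the path, the blind forecast that the path would run in two stages does not hold: along the path the bonds change in one stage.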